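Which bonds are made and broken in the step `O=[N+]([O-])c1ccc([C:5]2=[CH:2][CH2:6][CH:3]=[CH:1][CH2:10]2)cc1>>O=[N+]([O-])c1ccc(-[c:5]2[cH:2][cH:6][cH:3][cH:1][cH:10]2)cc1.[H][H]`, and what is each molecule on its two sides?

As drawn, from left to right, this step is a loss of dihydrogen from a cyclohexa-1,4-diene to an arene.

The bond H6-H10 forms, H6-C6 breaks and C10-H10 breaks. The reactant is a six-membered carbon ring with two ring double bonds and one substituent, a phenyl ring that has a nitro group para to the link. Read round the labelled ring, the atoms are C5, C2, C6, C3, C1 and C10. The drawn double bonds are C2-C5 and C1-C3. C6 stands between C2 and C3, C10 stands between C1 and C5, and these two carbons lie opposite each other in the ring. Each of them bears two hydrogens: H6 is one of the pair on C6, and H10 is one of the pair on C10. C5 bears the nitrophenyl substituent, and C2, C3 and C1 bear one hydrogen each. The product side holds two molecules. One is dihydrogen, made of H6 and H10. The other is para-nitrobiphenyl, two benzene rings joined by a single bond, with the nitro group para to that bond. The six labelled carbons make up the ring without the nitro group, and C5 is the carbon that holds the link. C6 and C10 bear one hydrogen each on this side. C6-C2, C6-C3, C5-C10 and C10-C1, drawn single in the reactant, each gain double-bond character as bonds of the new benzene ring.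

All energies are electronic energies in the gas phase; reaction energies are differences between the separate, relaxed molecules of the two sides; the geometries come from B3LYP-D3(BJ)/def2-SVP and stay the same at both levels. This step's reaction energy reads -1.4 kcal/mol at B3LYP-D3(BJ)/def2-SVP and 0.8 kcal/mol at ωB97M-V/def2-TZVP: the reaction energy shifts by +2.2 kcal/mol; the reaction energy's sign turns between the two levels. In this class, with 117 steps counted, shifts run from +2.3 kcal/mol to +3.5 kcal/mol in eight cases of ten, with a median of +2.7 kcal/mol; this step, one of those counted, lies under that span. Given a further step of the class, the reaction energy at ωB97M-V/def2-TZVP is estimated as the one at B3LYP-D3(BJ)/def2-SVP plus 2.7 kcal/mol, usually to within 0.8 kcal/mol, as far as that span reaches from the median; the margin tells how well the one level can stand in for the other in this class, not how accurate either is. For this step the rule yields -1.4 kcal/mol plus 2.7 kcal/mol, that is 1.3 kcal/mol; the value computed at ωB97M-V/def2-TZVP is 0.8 kcal/mol; the difference, 0.5 kcal/mol, is inside the margin; since the margin is the span's longer side, a step beyond the end nearer the median can still lie inside it.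

How often such an estimate holds was counted on some computed cases of the class; for further cases it may hold less often.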